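The ring in `O=[c:3]1[o:2][c:7](-c2cccc(F)c2)[n:9][s:1]1` has five members: C3 carries the carbonyl oxygen and stands between O2 and S1, while C7 carries the meta-fluorophenyl group and stands between O2 and N9. The step as drawn is `O=[c:3]1[o:2][c:7](-c2cccc(F)c2)[n:9][s:1]1>>O=[C:3]=[O:2].Fc1cccc([C:7]#[N+:9][S-:1])c1`. As drawn, from left to right, this step is a loss of carbon dioxide from a 1,3,4-oxathiazol-2-one to a nitrile sulfide. Two ring bonds break, C7-O2 and S1-C3. C3-O2 rises to a double bond in carbon dioxide, and C7-N9 is drawn as a triple bond in the other product.

From the structures, the barrier should come from two bonds stretching roughly in synchrony while the ring loses its delocalization. The forecaster reasoned that the aryl group on C7 would help by conjugating with the developing carbon-nitrogen triple bond. The forecaster thought that the meta fluorine would raise the barrier only slightly. For the whole step, carbon dioxide was expected to be very stable and the nitrile sulfide to be a dipole of high energy. The forecaster reasoned that the lost ring stabilization would go unrepaid in electronic energy, so the step should end uphill.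

For the energies that follow, barriers are counted from the reactant at its lowest located minimum; unless something else is named they are given in electronic energy, in the gas phase, at ωB97M-V/def2-TZVP//B3LYP-D3(BJ)/def2-SVP. The climb to the saddle point comes out as a barrier of 42.4 kcal/mol in electronic energy above the reactant at its lowest located minimum at ωB97M-V/def2-TZVP//B3LYP-D3(BJ)/def2-SVP in the gas phase. The blind forecast of 34.0 kcal/mol for the barrier in electronic energy above the reactant at its lowest located minimum at ωB97M-V/def2-TZVP//B3LYP-D3(BJ)/def2-SVP in the gas phase was 8.4 kcal/mol too low.

Zero-point energy brings the figure to a barrier of 40.3 kcal/mol in electronic energy with zero-point energy above the reactant at its lowest located minimum at ωB97M-V/def2-TZVP//B3LYP-D3(BJ)/def2-SVP in the gas phase. Enthalpy gives a barrier of 40.8 kcal/mol in enthalpy above the reactant at its lowest located minimum at ωB97M-V/def2-TZVP//B3LYP-D3(BJ)/def2-SVP in the gas phase. Free energy gives a barrier of 39.1 kcal/mol in free energy (harmonic, 1 atm) above the reactant at its lowest located minimum at ωB97M-V/def2-TZVP//B3LYP-D3(BJ)/def2-SVP in the gas phase. On the geometry's own footing, going from electronic energy to free energy (harmonic, 1 atm) at B3LYP-D3(BJ)/def2-SVP in the gas phase lowers the barrier, counted from the reactant at its lowest located minimum, by 3.3 kcal/mol. The treatment of low modes after Grimme gives each vibration an entropy between that of a harmonic oscillator and that of a free rotor, closer to the rotor the softer the vibration, and it keeps zero-point energy and enthalpy harmonic. This treatment yields a barrier of 39.5 kcal/mol in free energy (low modes after Grimme, 1 atm) above the reactant at its lowest located minimum at ωB97M-V/def2-TZVP//B3LYP-D3(BJ)/def2-SVP in the gas phase. A change of standard state gives a barrier of 39.1 kcal/mol in free energy (harmonic, 1 M) above the reactant at its lowest located minimum at ωB97M-V/def2-TZVP//B3LYP-D3(BJ)/def2-SVP in the gas phase and a barrier of 39.5 kcal/mol in free energy (low modes after Grimme, 1 M) above the reactant at its lowest located minimum at ωB97M-V/def2-TZVP//B3LYP-D3(BJ)/def2-SVP in the gas phase.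

Turning to the level of theory, with the saddle point and the minima on both sides kept as optimised at B3LYP-D3(BJ)/def2-SVP, the barrier in electronic energy above the reactant at its lowest located minimum in the gas phase comes to 34.4 kcal/mol at B3LYP-D3(BJ)/def2-SVP, 41.3 kcal/mol at M06-2X/def2-TZVP, 41.6 kcal/mol at PBE0-D3(BJ)/def2-TZVP, 41.2 kcal/mol at ωB97X-D/def2-SVP and 42.4 kcal/mol at ωB97M-V/def2-TZVP. Level by level, set against B3LYP-D3(BJ)/def2-SVP, M06-2X/def2-TZVP//B3LYP-D3(BJ)/def2-SVP raises the barrier, counted from the reactant at its lowest located minimum, by 6.9 kcal/mol, both in electronic energy in the gas phase. In the same way, set against B3LYP-D3(BJ)/def2-SVP, PBE0-D3(BJ)/def2-TZVP//B3LYP-D3(BJ)/def2-SVP raises the barrier, counted from the reactant at its lowest located minimum, by 7.2 kcal/mol, both in electronic energy in the gas phase. Likewise, set against B3LYP-D3(BJ)/def2-SVP, ωB97X-D/def2-SVP//B3LYP-D3(BJ)/def2-SVP raises the barrier, counted from the reactant at its lowest located minimum, by 6.8 kcal/mol, both in electronic energy in the gas phase.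

The path ends with a reaction energy of 17.8 kcal/mol in electronic energy between the minima at the two ends of the path at ωB97M-V/def2-TZVP//B3LYP-D3(BJ)/def2-SVP in the gas phase. The same path shows a reaction energy of 8.7 kcal/mol in electronic energy between the minima at the two ends of the path at B3LYP-D3(BJ)/def2-SVP in the gas phase. The two products show a reaction energy of 22.4 kcal/mol in electronic energy between the separate, relaxed molecules of the two sides at ωB97M-V/def2-TZVP//B3LYP-D3(BJ)/def2-SVP in the gas phase. The blind forecast of 12.0 kcal/mol for the reaction energy in electronic energy between the separate, relaxed molecules of the two sides at ωB97M-V/def2-TZVP//B3LYP-D3(BJ)/def2-SVP in the gas phase was 10.4 kcal/mol too low.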